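Look at the reactant `[CH2:2]=[CH:1]/[CH:8]=[CH:7]\[C@H:6](C)[N+](=O)[O-]` with me, and start with what hangs on the reacting atoms. C6 is a saturated carbon that carries a methyl group, a nitro group and the hydrogen H6. Next to it stands the chain C7, C8, C1, C2, drawn with double bonds C7-C8 and C1-C2, and C2 is a terminal methylene end. What has to happen to reach `[CH3:2]/[CH:1]=[CH:8]\[CH:7]=[C:6](/C)[N+](=O)[O-]`? The bond H6-C6 breaks and the bond H6-C2 forms. C6-C7 rises to a double bond, and so does C8-C1. C7-C8 drops to a single bond, and C1-C2 drops to a single bond as well. C2 ends as a methyl carbon, and the nitro group now sits on an alkene carbon.

How high would you place the climb from the drawing alone? The forecaster reasoned that the nitro group would steady negative charge building on the carbon frame and would weaken the bond to the migrating hydrogen. It thought that the methyl group on C6 would help the forming double bond somewhat. The barrier should therefore come out below that of the unsubstituted parent shift. For the reaction energy, the forecaster argued that the nitro group would join the diene in conjugation and that the new double bond would carry more substituents. It expected the cis methyl at the far end to take back part of that gain.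

Before any energy, fix the convention: barriers are counted from the reactant at its lowest located minimum; unless something else is named they are given in electronic energy, in the gas phase, at ωB97M-V/def2-TZVP//B3LYP-D3(BJ)/def2-SVP. For this hydrogen shift the calculation finds a 37.8 kcal/mol barrier in electronic energy above the reactant at its lowest located minimum at ωB97M-V/def2-TZVP//B3LYP-D3(BJ)/def2-SVP in the gas phase. On the height of the climb, the blind forecast of 31.0 kcal/mol for the barrier in electronic energy above the reactant at its lowest located minimum at ωB97M-V/def2-TZVP//B3LYP-D3(BJ)/def2-SVP in the gas phase was 6.8 kcal/mol too low. The blind forecast of -7.0 kcal/mol for the reaction energy in electronic energy between the separate, relaxed molecules of the two sides at ωB97M-V/def2-TZVP//B3LYP-D3(BJ)/def2-SVP in the gas phase was 3.2 kcal/mol too low.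

From where else can you count? Starting at the other zero, the same saddle point has a 35.6 kcal/mol barrier in electronic energy above the minimum at the reactant end of the path at ωB97M-V/def2-TZVP//B3LYP-D3(BJ)/def2-SVP in the gas phase. What do other levels make of the same geometries? Side by side, with the saddle point and the minima on both sides kept as optimised at B3LYP-D3(BJ)/def2-SVP, the barrier in electronic energy above the reactant at its lowest located minimum in the gas phase comes to 33.3 kcal/mol at B3LYP-D3(BJ)/def2-SVP, 34.2 kcal/mol at B3LYP-D3(BJ)/6-31G(d), 36.9 kcal/mol at M06-2X/6-311+G(d,p), 32.5 kcal/mol at PBE0-D3(BJ)/def2-TZVP and 37.8 kcal/mol at ωB97M-V/def2-TZVP. Against the geometry's own level, in electronic energy in the gas phase, the change from B3LYP-D3(BJ)/def2-SVP to M06-2X/6-311+G(d,p)//B3LYP-D3(BJ)/def2-SVP raises the barrier, counted from the reactant at its lowest located minimum, by 3.6 kcal/mol. And a surrounding medium? At one end of the range, going from the gas phase to the SMD (solvation model based on density) continuum model of toluene at B3LYP-D3(BJ)/def2-SVP, in electronic energy, moves the barrier, counted from the reactant at its lowest located minimum, by 0.2 kcal/mol, which counts as about the same. At the other end, going from the gas phase to the SMD (solvation model based on density) continuum model of acetonitrile at B3LYP-D3(BJ)/def2-SVP, in electronic energy, moves the barrier, counted from the reactant at its lowest located minimum, by 0.4 kcal/mol, which counts as about the same.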